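`C[CH:7]([CH3:2])[S@:6](C)=[N:3]C(=O)c1ccoc1`

Groups first. S6 carries a methyl group and C7, and it is double-bonded to N3. C7 carries a methyl group and C2, so the sulfur sits on a secondary carbon, with H2 on the neighbouring C2. N3 carries an acyl group whose carbonyl leads to a furan ring. The drawn step: `C[CH:7]([CH3:2])[S@:6](C)=[N:3]C(=O)c1ccoc1>>C[CH:7]=[CH2:2].C[S:6][NH:3]C(=O)c1ccoc1`. The step drawn here, read from left to right, is a syn elimination of a sulfilimine over five centres, the nitrogen taking the beta hydrogen, giving an alkene and a sulfenamide. Reading the two sides: H2-N3 forms, H2-C2 breaks, C7-S6 breaks, S6-N3 drops to a single bond and C2-C7 rises to a double bond.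

The forecaster reasoned that the acyl group would make N3 a weaker internal base and that this would raise the barrier. It also expected the methyl group on C7 to stabilise the partial positive character there. For the reaction energy, the forecaster reasoned that the new carbon-carbon pi bond and the strong H2-N3 bond would roughly balance the two sigma bonds lost. The reaction should then end downhill in electronic energy.

Now the numbers, under one convention: unless something else is named, barriers are counted from the reactant at its lowest located minimum and given in electronic energy, in the gas phase, at ωB97M-V/def2-TZVP//B3LYP-D3(BJ)/def2-SVP. The calculation finds a barrier of 34.2 kcal/mol above the reactant at its lowest located minimum, in electronic energy at ωB97M-V/def2-TZVP//B3LYP-D3(BJ)/def2-SVP in the gas phase. The blind forecast of 27.0 kcal/mol for the barrier in electronic energy above the reactant at its lowest located minimum at ωB97M-V/def2-TZVP//B3LYP-D3(BJ)/def2-SVP in the gas phase lies 7.2 kcal/mol under the calculated value.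

Going through the kinds of energy, the first rung is a barrier of 30.4 kcal/mol above the reactant at its lowest located minimum, in electronic energy with zero-point energy at ωB97M-V/def2-TZVP//B3LYP-D3(BJ)/def2-SVP in the gas phase. The next rung is a barrier of 30.3 kcal/mol above the reactant at its lowest located minimum, in enthalpy at ωB97M-V/def2-TZVP//B3LYP-D3(BJ)/def2-SVP in the gas phase. Free energy enters as a barrier of 30.4 kcal/mol above the reactant at its lowest located minimum, in free energy (harmonic, 1 atm) at ωB97M-V/def2-TZVP//B3LYP-D3(BJ)/def2-SVP in the gas phase.

Low modes after Grimme means that each vibration's entropy is placed between that of a harmonic oscillator and that of a free rotor, nearer the rotor the softer the vibration, while zero-point energy and enthalpy stay harmonic. That treatment leaves a barrier of 30.4 kcal/mol above the reactant at its lowest located minimum, in free energy (low modes after Grimme, 1 atm) at ωB97M-V/def2-TZVP//B3LYP-D3(BJ)/def2-SVP in the gas phase. Its partner at the other standard state is a barrier of 30.4 kcal/mol above the reactant at its lowest located minimum, in free energy (low modes after Grimme, 1 M) at ωB97M-V/def2-TZVP//B3LYP-D3(BJ)/def2-SVP in the gas phase.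

Now the level of theory: keeping the structures of the saddle point and of the minima on both sides as B3LYP-D3(BJ)/def2-SVP gave them, the barrier in electronic energy above the reactant at its lowest located minimum in the gas phase is 23.5 kcal/mol at B3LYP-D3(BJ)/def2-SVP, 31.6 kcal/mol at M06-2X/6-31G(d), 33.2 kcal/mol at M06-2X/def2-TZVP, 28.0 kcal/mol at ωB97X-D/def2-SVP and 34.2 kcal/mol at ωB97M-V/def2-TZVP. As a shift against the geometry's own level, going from B3LYP-D3(BJ)/def2-SVP to M06-2X/def2-TZVP//B3LYP-D3(BJ)/def2-SVP, in electronic energy in the gas phase, raises the barrier, counted from the reactant at its lowest located minimum, by 9.7 kcal/mol.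

A continuum medium comes last: going from the gas phase to the SMD (solvation model based on density) continuum model of acetonitrile at B3LYP-D3(BJ)/def2-SVP, in electronic energy, moves the barrier, counted from the reactant at its lowest located minimum, by 0.8 kcal/mol: the two values count as about the same.

Now where the step leads. The path ends on a reaction energy that comes to -1.3 kcal/mol between the minima at the two ends of the path, in electronic energy at ωB97M-V/def2-TZVP//B3LYP-D3(BJ)/def2-SVP in the gas phase. Separating the products gives a reaction energy that comes to 4.4 kcal/mol between the separate, relaxed molecules of the two sides, in electronic energy at ωB97M-V/def2-TZVP//B3LYP-D3(BJ)/def2-SVP in the gas phase. The blind forecast of -4.0 kcal/mol for the reaction energy in electronic energy between the separate, relaxed molecules of the two sides at ωB97M-V/def2-TZVP//B3LYP-D3(BJ)/def2-SVP in the gas phase lies 8.4 kcal/mol under the calculated value.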